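`C[N+:3](C)(C)[N-:7][C:4](=[O:2])[c:1]1ccc(Cl)cc1`

Notes to self, for the aminimide step. Around the reacting atoms the drawing has three methyl groups on N3, a nitrogen with a formal plus charge, and an acyl group on its neighbour N7, which has a formal minus charge. The acyl carbon C4 carries the carbonyl oxygen O2 and the ring carbon C1 of a para-chlorophenyl ring. Reaction as drawn: `C[N+:3](C)(C)[N-:7][C:4](=[O:2])[c:1]1ccc(Cl)cc1>>C[N:3](C)C.Clc1cc[c:1]([N:7]=[C:4]=[O:2])cc1`. The step drawn here, read from left to right, is a Curtius-type rearrangement of an N-acyl aminimide, the carbon group passing from the acyl carbon to nitrogen as the tertiary amine leaves. N7 has two neighbours in the reactant, N3 and C4, and carries no hydrogen. C1 stands opposite the chlorine on the ring, and its bond outside the ring goes to C4. C1-C4 breaks, N7-N3 breaks, and C1-N7 forms. C4-N7 rises to a double bond. One molecule on the left gives two on the right, and neither carries a formal charge as drawn. Trimethylamine, `C[N:3](C)C`, has N3 with its three methyl groups. The other product is the aryl isocyanate `[O:2]=[C:4]=[N:7][c:1]1ccc(Cl)cc1`: the new bond puts the ring on N7, and C4 now bears N7 and O2 by double bonds, with no carbon neighbour. In this class one molecule passes through the saddle point; level, geometries and harmonic frequencies: B3LYP-D3(BJ)/def2-SVP; an ideal gas, 298.15 K, 1 atm; barriers count from the reactant at its lowest located minimum. To reach a free energy of activation the electronic barrier is corrected for zero-point energy, for thermal enthalpy and, through minus the temperature times its change, for entropy. A correction of -5.8 kcal/mol leads from this step's barrier of 35.7 kcal/mol in electronic energy to 29.9 kcal/mol in free energy. 33 of this class's steps give a median correction of -5.8 kcal/mol; their middle four fifths span -6.1 kcal/mol to -5.3 kcal/mol; the step told here lies inside that range. Take 5.8 kcal/mol off a further step's electronic barrier to estimate its barrier in free energy; of the class's counted steps at least four in five lay within the margin, 0.5 kcal/mol. Here: 35.7 kcal/mol less 5.8 kcal/mol leaves 29.9 kcal/mol, against 29.9 kcal/mol computed: 0.0 kcal/mol apart, inside the margin.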